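Which bonds have to be made and which broken in `C[C:2]1(C)[S:4][CH:9]=[CH:8][CH:6]=[C:3]1c1ccc(C#N)cc1>>C[C:2](C)=[C:3](c1ccc(C#N)cc1)/[CH:6]=[CH:8]\[CH:9]=[S:4]`? Name them by their labels. As drawn, from left to right, this step is a six-electron ring opening of a 2H-thiopyran, in which the bond from sulfur to the saturated ring carbon breaks, to an open-chain thiocarbonyl compound with a cis middle double bond. The bond that breaks is S4-C2. Is a bond made between two atoms that were apart? None is; what remains is a shift of single and double bonds along the atoms C2, C3, C6, C8, C9 and S4.

Look at the reactant on the left and read that ring off for yourself. It has six members, and sulfur is its one heteroatom. What does C2 carry? Two methyl groups, beside its ring bonds to S4 and C3. C3 carries an aryl group, a benzene ring with a cyano group para to the link, and it is drawn double to C6. C8-C9 is the other double bond of the ring, and C6, C8 and C9 each hold one hydrogen.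

What happens to the bonds along the chain? C2-C3 rises to a double bond, C3-C6 drops to a single bond, C6-C8 rises to a double bond, C8-C9 drops to a single bond, and S4-C9 rises to a double bond. What does each end of the new chain bear? At one end, C9 holds one hydrogen and sulfur, and sulfur now has no other neighbour. At the other end, C2 has its two methyl groups and a double bond to C3, the carbon with the aryl group.

Barriers from the reactant at its lowest located minimum, in electronic energy, in the gas phase, on geometries optimised at B3LYP-D3(BJ)/def2-SVP. This step's barrier is 29.3 kcal/mol at M06-2X/def2-TZVP and 30.7 kcal/mol at ωB97M-V/def2-TZVP: it moves by +1.4 kcal/mol. The moves of 290 steps computed alike in its class have the median +1.2 kcal/mol; between +0.8 kcal/mol and +1.4 kcal/mol fall eight of ten moves: this step lies at the upper edge of that span. For a next step computed alike, put the ωB97M-V/def2-TZVP barrier at the M06-2X/def2-TZVP barrier plus the class's median, allowance 0.4 kcal/mol: no fewer than eight of ten counted steps lay within the allowance. With nothing added this step's barriers at M06-2X/def2-TZVP and at ωB97M-V/def2-TZVP lie 1.4 kcal/mol apart; once the median is added the distance is 0.2 kcal/mol (the sum: 30.5 kcal/mol): within the allowance. The 290 steps counted include this step.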